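Notes to self on the ring opening of `C[N:6]1[O:2][C:8](N)(O)[O:1]1`. Two bonds have to go: N6-O1 breaks and C8-O2 breaks. What stays of the ring are the two other edges. N6-O2 rises to a double bond, and C8-O1 rises to a double bond. That splits the molecule into two pieces, `C[N:6]=[O:2]` carrying the methyl group on N6, and `N[C:8](O)=[O:1]` keeping the amino and hydroxyl groups on C8. Whole step for reference: `C[N:6]1[O:2][C:8](N)(O)[O:1]1>>C[N:6]=[O:2].N[C:8](O)=[O:1]`. At the saddle point the reacting atoms N6, O2, C8 and O1 form a ring of four atoms.

Bookkeeping point that I keep forgetting: the saddle point and the minima on both sides were optimised once, at B3LYP-D3(BJ)/def2-SVP, and every other level is a single point on those same structures.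

Questions to carry through. How high is the barrier at the geometry's own level? What does each of the other levels give for it? How does the reaction energy come out across the same levels? And how far does each level move the barrier against the geometry's own?

Convention before any energy: the level is B3LYP-D3(BJ)/def2-SVP in the gas phase and the energies are given in electronic energy, unless something else is named; a barrier is counted from the minimum at the reactant end of the path.

Barriers, in one go: the barrier in electronic energy above the minimum at the reactant end of the path in the gas phase, always with the saddle point and the minima on both sides as optimised at B3LYP-D3(BJ)/def2-SVP, comes to 16.6 kcal/mol at B3LYP-D3(BJ)/def2-SVP, 16.5 kcal/mol at B3LYP/def2-SVP, 21.8 kcal/mol at M06-2X/def2-TZVP and 20.1 kcal/mol at ωB97M-V/def2-TZVP.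

Now the reaction energies, same order of levels. At the geometry's own level the calculation gives a reaction energy in electronic energy between the minima at the two ends of the path at B3LYP-D3(BJ)/def2-SVP in the gas phase that comes to -48.9 kcal/mol. Leaving out the dispersion term, the calculation gives a reaction energy in electronic energy between the minima at the two ends of the path at B3LYP/def2-SVP//B3LYP-D3(BJ)/def2-SVP in the gas phase that comes to -49.8 kcal/mol. Next in line the calculation gives a reaction energy in electronic energy between the minima at the two ends of the path at M06-2X/def2-TZVP//B3LYP-D3(BJ)/def2-SVP in the gas phase that comes to -42.4 kcal/mol. The remaining single point yields a reaction energy in electronic energy between the minima at the two ends of the path at ωB97M-V/def2-TZVP//B3LYP-D3(BJ)/def2-SVP in the gas phase that comes to -42.3 kcal/mol.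

Then the shifts of the barrier, again level by level. Set against B3LYP-D3(BJ)/def2-SVP, B3LYP/def2-SVP//B3LYP-D3(BJ)/def2-SVP moves the barrier, counted from the minimum at the reactant end of the path, by 0.1 kcal/mol, which counts as about the same, both in electronic energy in the gas phase. Set against B3LYP-D3(BJ)/def2-SVP, M06-2X/def2-TZVP//B3LYP-D3(BJ)/def2-SVP raises the barrier, counted from the minimum at the reactant end of the path, by 5.2 kcal/mol, both in electronic energy in the gas phase. Set against B3LYP-D3(BJ)/def2-SVP, ωB97M-V/def2-TZVP//B3LYP-D3(BJ)/def2-SVP raises the barrier, counted from the minimum at the reactant end of the path, by 3.5 kcal/mol, both in electronic energy in the gas phase.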